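Notes for later: a pair that differs in one group. Two bicyclic structures to read: `O=[C:1]1[C@@H:7]2C[C@@H](Oc3ccccc3)[C@@H:3]([CH:6]=[CH:2]2)[O:5]1` carries a phenoxy group and `O=[C:1]1[C@@H:7]2C[C@@H](c3ccc(Br)cc3)[C@@H:3]([CH:6]=[CH:2]2)[O:5]1` a 4-bromophenyl group. Nothing else differs in the drawings. In both, C1 is the carbonyl carbon, bonded to C7 and to O5, and O5 is bonded to C3. C2 and C6 are the two alkene carbons, bridging C7 and C3. The varied group stands on the unlabelled ring carbon right next to C3, and one methylene separates that carbon from C7. The group sits on no atom that loses a bond, then, but next to one. The phenoxy group is attached through its oxygen, the 4-bromophenyl group through a ring carbon.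

The step for the phenoxy member: `O=[C:1]1[C@@H:7]2C[C@@H](Oc3ccccc3)[C@@H:3]([CH:6]=[CH:2]2)[O:5]1>>O=[C:1]=[O:5].c1ccc(O[C@@H]2C[CH:7]=[CH:2][CH:6]=[CH:3]2)cc1`. The 4-bromophenyl member does the same thing. C7-C1 breaks and C3-O5 breaks, and the carbonyl carbon leaves with O5 as carbon dioxide. C7-C2, C6-C3 and C1-O5 rise to double bonds, and C2-C6 drops to a single bond. The ring left behind has six members and two double bonds, and the varied group stays on it.

Open questions. Does swapping the group touch the barrier? Does it touch how far each bond has come at the transition state, or where the step ends?

Barrier to begin with. What follows is electronic energy at ωB97M-V/def2-TZVP on geometries from B3LYP-D3(BJ)/def2-SVP in the gas phase wherever nothing else is named, with each barrier counted from the reactant at its lowest located minimum. Going from the phenoxy member to the 4-bromophenyl member lowers the barrier in electronic energy above the reactant at its lowest located minimum at ωB97M-V/def2-TZVP//B3LYP-D3(BJ)/def2-SVP in the gas phase by 1.2 kcal/mol, from 39.8 kcal/mol to 38.6 kcal/mol.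

Now the transition states. By bond order is meant the Wiberg bond order in the IAO basis, at B3LYP-D3(BJ)/def2-SVP. The group stands next to C3. The bond to take up is C3-O5, then C7-C1, the other tie between the carbon dioxide unit and the ring. How does C3-O5 stand against C7-C1 within each member? C3-O5 is further along than C7-C1 at the transition state of the phenoxy member, and at the transition state of the 4-bromophenyl member, C7-C1 is less advanced than C3-O5. And member against member, in lengths and in progress? The two members are about the same in the C7-C1 distance, the C3-O5 distance, the share of its change in bond order that C7-C1 has made and the share of its change in bond order that C3-O5 has made, all at the transition state. Where on the path does the saddle point lie? The transition state is central in both members.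

Where does the step end, with carbon dioxide gone? The reaction energy in electronic energy between the separate, relaxed molecules of the two sides at ωB97M-V/def2-TZVP//B3LYP-D3(BJ)/def2-SVP in the gas phase for the phenoxy member, -1.4 kcal/mol, and that for the 4-bromophenyl member, -1.8 kcal/mol, are about the same.

One closing look at the two barriers. The barrier in electronic energy above the reactant at its lowest located minimum at B3LYP-D3(BJ)/def2-SVP in the gas phase for the phenoxy member, 32.5 kcal/mol, and that for the 4-bromophenyl member, 31.6 kcal/mol, are about the same.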